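Which bonds change when the nitrone and the alkyne combine in `C=CC[N+:9](=[CH2:7])[O-:8].CO[C:6]#[C:5]C>>C=CC[N:9]1[CH2:7][C:5](C)=[C:6](OC)[O:8]1`, and how high is the barrier of this step?

The groups on the reacting atoms come first. In the nitrone `C=CC[N+:9](=[CH2:7])[O-:8]`, N9 carries an allyl group and a formal positive charge, O8 carries a formal negative charge, and C7 is a methylene end with a double bond to N9. The reacting part of this partner is thus a chain of three atoms, C7, N9 and O8, with a carbon at one end and an oxygen at the other. In the alkyne `CO[C:6]#[C:5]C`, the triple bond joins C5, which carries a methyl group, to C6, which carries a methoxy group. The two alkyne carbons therefore differ, and the drawn product settles which end goes where: C7 bonds to the methyl-bearing carbon and O8 to the methoxy-bearing carbon.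

Now the bonds. C7-C5 and O8-C6 form. C7-N9 drops to a single bond, and C5-C6 drops to a double bond. The product `C=CC[N:9]1[CH2:7][C:5](C)=[C:6](OC)[O:8]1` bears no formal charges, and its five-membered ring runs through N9, C7, C5, C6 and O8. In it, C5 is bonded to C7, C6 and its methyl group, while C6 is bonded to C5, O8 and the methoxy oxygen. The allyl group stays on N9 with its own double bond as drawn, and it takes no part in the change. At the saddle point the reacting atoms form a ring of five atoms.

Each number in a solvent rests on single points at the gas-phase geometries, in electronic energy at B3LYP-D3(BJ)/def2-SVP, and is set against the gas phase; the barrier is counted from the complex of the two partners; up to 0.5 kcal/mol counts as about the same. For this step the calculation finds a barrier of 16.7 kcal/mol in the gas phase. With the conductor-like model, acetonitrile raises the barrier by 1.4 kcal/mol; toluene raises it by 0.8 kcal/mol. With SMD, acetonitrile raises the barrier by 0.9 kcal/mol; toluene raises it by 0.3 kcal/mol: the second counts as about the same as in the gas phase. The conductor-like model and SMD lie within 0.5 kcal/mol of each other in the barrier, for each solvent. Charges are IAO charges. The labelled atoms are C5 and C6 of the triple bond and C7, N9 and O8 of the nitrone; at them C7-C5 and O8-C6 form, C7-N9 drops to a single bond and C5-C6 drops to a double bond, while N9-O8 is drawn as a single bond on both sides. The labelled atoms bear 0.13 e less charge, whatever its sign, at the transition state than at the reactant end of the path. Of every 100 steps computed alike whose labelled atoms bear over 0.10 e less charge, signs aside, at the transition state, acetonitrile in the conductor-like model lowers the barrier in 31, leaves it about the same in 36 and raises it in 33: this step is one of the 33 with the higher barrier; in SMD acetonitrile raises this step's barrier.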